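Start with what is drawn. The reactant `CC(=O)/[CH:8]=[CH:4]/[O:1][CH2:2]/[CH:3]=[CH:5]/C` is an ether: O1 joins a vinyl half, C8 and C4, to an allyl half, C2, C3 and C5. C8 carries an acetyl group. C5 carries a methyl group. The product is `CC(=O)[C@H:8]([C@@H:5](C)[CH:3]=[CH2:2])[CH:4]=[O:1]`, in which C8 holds the acetyl group, the new aldehyde carbon C4 and the branch that begins at C5.

One bond forms and one breaks. C8-C5 forms. O1-C2 breaks. Around them the double bonds shift: C4-O1 rises to a double bond, C2-C3 rises to a double bond, C8-C4 drops to a single bond, and C3-C5 drops to a single bond. The six atoms O1, C2, C3, C5, C8 and C4 make up the ring of the transition state, which the calculation describes as a chair, with the acetyl carbonyl group s-cis to the C8-C4 double bond.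

What would one expect from these structures alone? The forecaster reasoned that the acetyl group on C8 should bring the barrier down against an unsubstituted ether of this kind. It reasoned that the methyl group on C5 should add a small cost to making the new bond. On balance the forecaster expected a barrier somewhat under that of the parent. The forecaster thought that the carbon-oxygen bond would stretch while the carbon-carbon bond was still to come, since it judged the ether bond to be the weaker and the polar one. The acetyl group was expected to temper this order but not to reverse it. The forecaster assumed that the reaction would release much energy, so that the transition state should not sit near the product end. With the barrier it had in mind, the forecaster pictured a transition state in the middle. It expected one transition state, with no intermediate along the way.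

Now the computed path, from the reactant end. Two conventions apply: energies are given in electronic energy at B3LYP-D3(BJ)/def2-SVP in the gas phase, unless something else is named, and a barrier is counted from the minimum at the reactant end of the path. Also, by bond order is meant the Wiberg bond order in the IAO basis, by charge the IAO charge.

The thing to look at on the way up is the pair of bonds across the ring, the ether bond on one side and the gap between the two carbon ends on the other. 25% into the stretch of the path in which the bonds change, the electronic energy at B3LYP-D3(BJ)/def2-SVP in the gas phase stands at 25.5 kcal/mol above the minimum at the reactant end of the path; C8-C5 is 2.54 Å long (bond order 0.14), O1-C2 is 1.82 Å long (0.56).

Where is the top? The calculation finds that the transition state lies at 39% of the stretch of the path in which the bonds change. The climb comes out as a barrier of 27.5 kcal/mol in electronic energy above the minimum at the reactant end of the path at B3LYP-D3(BJ)/def2-SVP in the gas phase. On the same geometries a second method gives a barrier of 32.5 kcal/mol in electronic energy above the minimum at the reactant end of the path at ωB97M-V/def2-TZVP//B3LYP-D3(BJ)/def2-SVP in the gas phase. On the height, the blind forecast of 26.0 kcal/mol for the barrier in electronic energy above the minimum at the reactant end of the path at B3LYP-D3(BJ)/def2-SVP in the gas phase came out 1.5 kcal/mol too low, which counts as a hit.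

As for the place of the saddle point, the blind forecast that the transition state would be central holds: judged by how far the bond changes have come, the transition state is central.

Past the top, watch the same two distances again, now with the question of how much of the ether bond remains and how close the carbon ends have come. 74% into the stretch of the path in which the bonds change, the electronic energy at B3LYP-D3(BJ)/def2-SVP in the gas phase stands at 16.2 kcal/mol above the minimum at the reactant end of the path; C8-C5 is 1.97 Å long (bond order 0.68), O1-C2 is 2.36 Å long (0.08).

Do the two bonds change in turn? O1-C2 reaches half of its change at 32% of the stretch of the path in which the bonds change, and C8-C5 reaches half of its change at 58% of that stretch. The sequence: the blind forecast that O1-C2 would change before C8-C5 along the path holds: along the path O1-C2 changes before C8-C5.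

The forecast that the path would run in one stage holds: the path has a single stage.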